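`CC[C:9]#[N+:5][N-:3]C.C[C:7](CC(F)(F)F)=[O:2]`

The bonds change in a ring of five atoms: C9, N5 and N3 of `CC[C:9]#[N+:5][N-:3]C`, and C7 and O2 of the carbonyl partner. In the trifluoromethyl member that partner is `C[C:7](CC(F)(F)F)=[O:2]`, and in the difluoromethyl member it is `C[C:7](CC(F)F)=[O:2]`. The reaction of the trifluoromethyl member is drawn as `CC[C:9]#[N+:5][N-:3]C.C[C:7](CC(F)(F)F)=[O:2]>>CC[C:9]1=[N:5][N:3](C)[C@:7](C)(CC(F)(F)F)[O:2]1`. Two bonds form in the same step, C9-O2 and N3-C7, while O2-C7 drops to a single bond and C9-N5 drops from a triple to a double bond. The end atom C9 of the three-atom unit joins the carbonyl oxygen O2, and N3 at the other end joins the carbonyl carbon C7, so a ring closes.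

The two members differ in one place: the difluoromethyl group has a hydrogen where the trifluoromethyl group has a fluorine. This group stands on a methylene carbon, and that methylene carbon is bonded to C7. Neither of these two carbons takes part in a forming bond, and the fluorinated carbon lies two bonds from C7. What does the replacement do to the barrier, and what does each transition state look like?

The level is ωB97M-V/def2-TZVP//B3LYP-D3(BJ)/def2-SVP in the gas phase, the energies are given in electronic energy and a barrier is counted from the separated molecules, unless something else is named. On this basis, going from the trifluoromethyl member to the difluoromethyl member raises the barrier in electronic energy above the separated molecules at ωB97M-V/def2-TZVP//B3LYP-D3(BJ)/def2-SVP in the gas phase by 1.3 kcal/mol, from -0.4 kcal/mol to 0.9 kcal/mol.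

C7 carries the chain with the changed group, and N3-C7 is the new bond at that atom, so this bond is the one to examine at the start. How long is it in each member at the transition state? C9-O2 closes at the other side of the ring; how long is that bond? And what charges sit on the four atoms that these two bonds join? Here by bond order is meant the Wiberg bond order in the IAO basis, by charge the IAO charge, at B3LYP-D3(BJ)/def2-SVP. For the optimised saddle points, the two members are about the same in the C9-O2 distance, the N3-C7 distance, the charge on C9, the charge on N3, the charge on O2 and the charge on C7, all at the transition state. As for the position along the path, the transition state is early in both members.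

Each step ends in a five-membered ring, `CCC1=NN(C)[C@](C)(CC(F)(F)F)O1` for the trifluoromethyl member and `CCC1=NN(C)[C@@](C)(CC(F)F)O1` for the difluoromethyl member. At the end of the step, the reaction energy in electronic energy between the separate, relaxed molecules of the two sides at ωB97M-V/def2-TZVP//B3LYP-D3(BJ)/def2-SVP in the gas phase for the trifluoromethyl member, -59.5 kcal/mol, and that for the difluoromethyl member, -59.1 kcal/mol, are about the same. A final look goes to the method used for the geometries, where the barrier in electronic energy above the separated molecules at B3LYP-D3(BJ)/def2-SVP in the gas phase for the trifluoromethyl member, -3.5 kcal/mol, and that for the difluoromethyl member, -2.7 kcal/mol, are about the same.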